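`C1CC1[CH2:4][C:7][Cl:3]`

Student: What does this chlorine-bearing species do, step by step, and what does it cost?

Tutor: Where does H4 end up, and how high is the pass on the way there? Start with the drawing: `C1CC1[CH2:4][C:7][Cl:3]>>C1CC1/[CH:4]=[CH:7]\[Cl:3]`. The step drawn here, read from left to right, is a 1,2-shift of hydrogen in a singlet carbene.

Read the left side atom by atom. C7 is bonded to just two atoms, Cl3 and C4. The left side also holds a three-membered ring of carbon atoms. That ring stands on C4, which carries H4 and a second hydrogen as well. On the right, the former H4 stands on C7, the ring stays on C4 and the chlorine stays on C7. So H4-C7 forms, H4-C4 breaks, and C4-C7 rises to a double bond.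

Now the open questions. How long are the two bonds to H4 at the saddle point, and what scale do we judge them on? The calculation has an H4-C4 distance of 1.11 Å at the reactant end of the path and an H4-C7 distance of 1.09 Å at the product end of the path. The optimised saddle point has lengths of 1.38 Å for H4-C7 and 1.27 Å for H4-C4 at the transition state.

For what comes next, the charges are IAO charges and the bond orders are of Wiberg's kind, in the IAO basis, at B3LYP-D3(BJ)/def2-SVP. How far has each of these two bonds come at that point? H4-C7 stands at 39% of its change in bond order at the transition state, and H4-C4 stands at 42% of its change in bond order. The two forming and breaking bonds have made 41% of their change in bond order on average. Where between the two ends does this structure lie? The saddle point is central.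

What about the bonds between the heavier atoms? The same structure has a C4-C7 bond order of 1.40 at the transition state and a Cl3-C7 bond order of 1.09. Does the path break up into separate phases? Along the path the bonds change in one stage.

Next, how does charge shift as H4 crosses between the two carbons? On H4, the calculation finds a charge of 0.18 e on H4 at the reactant end of the path and a charge of 0.24 e on H4 at the transition state. For C4, the pair is a charge of -0.26 e on C4 at the reactant end of the path and a charge of -0.14 e on C4 at the transition state. C7 carries a charge of -0.16 e on C7 at the reactant end of the path and a charge of -0.26 e on C7 at the transition state.

That leaves the cost you asked about, and for that we need energies. The setting, unless another is named: free energy (harmonic, 1 M), ωB97M-V/def2-TZVP//B3LYP-D3(BJ)/def2-SVP, the gas phase, with a barrier measured from the minimum at the reactant end of the path. How high is the pass? The climb comes out as a 5.5 kcal/mol barrier at ωB97M-V/def2-TZVP//B3LYP-D3(BJ)/def2-SVP in the gas phase, in free energy (harmonic, 1 M), above the minimum at the reactant end of the path. And where does the step end? It ends with a -58.0 kcal/mol reaction energy at ωB97M-V/def2-TZVP//B3LYP-D3(BJ)/def2-SVP in the gas phase, in free energy (harmonic, 1 M), between the minima at the two ends of the path.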